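The ring of atoms in which the bonds change: which atoms make it up in `C[C:8](C)=[CH2:6].C[C:9](C)=[NH:4]>>C[C:9]1(C)[NH:4][C:8](C)(C)[CH2:6]1`?

Sorted by what happens to the bonds, this step stands with steps that start from two molecules, from a public data set, recomputed at one level, in which likewise a carbon-carbon bond forms, a carbon-nitrogen bond forms, a carbon-carbon double bond becomes a single bond and a carbon-nitrogen double bond becomes a single bond. The class takes in which changing bonds share an atom and leaves out all else in a structure; in size the members go up to 10 non-hydrogen atoms.

Four atoms make up that ring at the saddle point: C9, C6, C8 and N4, in that order round it. C6 and C8 come from one molecule, and C9 and N4 from the other.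

What are the two molecules? One is the alkene isobutene, whose double bond joins C8 to C6. C6 is a methylene end with two hydrogens, and C8 bears two methyl groups. The other is the imine of acetone, whose double bond joins C9 to N4. C9 bears two methyl groups, and N4 bears one hydrogen. Neither molecule carries a formal charge.

Which ends are joined? The methylene end meets the imine carbon, and C9-C6 forms. The imine nitrogen meets the alkene carbon with the two methyl groups, and N4-C8 forms.

What becomes of the two double bonds? C8-C6 drops to a single bond, and C9-N4 drops to a single bond.

What is new in the product? It is an azetidine, a saturated ring of three carbons and one nitrogen. C6 is now the methylene between C8 and C9, each of which carries two methyl groups, and N4 bears one hydrogen and two ring bonds to carbon.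

Both barriers count from the separated molecules, at B3LYP-D3(BJ)/def2-SVP, with geometries and harmonic frequencies of that level, as ideal gases at 298.15 K and 1 atm each; in this class two molecules meet at the saddle point. A Gibbs free energy of activation adds to the electronic barrier the changes in zero-point energy, thermal enthalpy and, times minus the temperature, entropy. This step's barrier: 59.5 kcal/mol in electronic energy, 73.4 kcal/mol in free energy; the correction is +13.9 kcal/mol. By itself the entropy term is +14.3 kcal/mol: two molecules that moved freely are one unit at the saddle point, and that motion is now vibration. 82 steps of the class are counted: their median correction is +13.4 kcal/mol, and four of five run from +12.1 kcal/mol to +14.4 kcal/mol; this step's correction lies inside that range. An estimate for a further step of the class: its electronic barrier and 13.4 kcal/mol on top, give or take 1.3 kcal/mol; at least four counted steps in five bear that out. On this step the rule predicts 72.9 kcal/mol, the calculation finds 73.4 kcal/mol, 0.5 kcal/mol away, inside the margin.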